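`F[B-:4](F)([CH2:7][CH:2]=[CH2:5])[N+:6](Cc1ccccc1Cl)=[CH2:1]`

Two fluorine atoms and an allyl group sit on the boron B4, and an ortho-chlorobenzyl group sits on the nitrogen N6, in the molecule on the left of this reaction: `F[B-:4](F)([CH2:7][CH:2]=[CH2:5])[N+:6](Cc1ccccc1Cl)=[CH2:1]>>F[B:4](F)[N:6](Cc1ccccc1Cl)[CH2:1][CH2:5][CH:2]=[CH2:7]`.

As drawn, from left to right, this step is a transfer of the allyl group from boron to the imine carbon within the adduct of an allylborane with an imine, over a ring of six, giving an aminoborane.

What is the molecule on the left? It is one neutral molecule, `[CH2:5]=[CH:2][CH2:7][B-:4](F)(F)[N+:6](=[CH2:1])Cc1ccccc1Cl`, that carries two formal charges: minus on B4 and plus on N6. The nitrogen N6 holds a double bond to the methylene carbon C1. The allyl group is bound to boron through its methylene carbon C7; C2 is its middle carbon, and C5 is its terminal methylene carbon, double-bonded to C2.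

What is the molecule on the right? It is again one molecule, `[CH2:7]=[CH:2][CH2:5][CH2:1][N:6](Cc1ccccc1Cl)[B:4](F)F`, and it carries no formal charge. Its nitrogen bears a chain of four carbons, running from C1 through C5 and C2 to the terminal methylene carbon C7.

Which bonds are new, and which are gone? C5-C1 forms, a new carbon-carbon bond between the terminal carbon of the allyl group and the imine carbon. C7-B4 breaks, and the boron is left with three bonds.

Which drawn double bonds differ between the two sides? N6-C1 drops to a single bond. C5-C2 drops to a single bond as well, and C2-C7 rises to a double bond.

What stands on the carbons of the new bond? Hydrogen alone: C1 and C5 carry two hydrogens each.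

A single level serves throughout, B3LYP-D3(BJ)/def2-SVP in the gas phase, for geometries and harmonic frequencies too; the two reaction energies told here are taken between the reactant and the product, each at its lowest located minimum, as the product side's energy less the reactant side's; the class is one in which one molecule becomes another; each species counts as an ideal gas at 1 atm, 298.15 K; what is called the entropy term is minus the temperature times the change of entropy: plus where entropy is lost, minus where it is gained. The correction of this step is +0.2 kcal/mol: its reaction energy is -24.0 kcal/mol in electronic energy and -23.8 kcal/mol in free energy. The correction splits into +1.7 kcal/mol from zero-point energy and thermal enthalpy and -1.5 kcal/mol from the entropy term. Leaving the class aside and counting all 17,607 computed steps in which one molecule becomes another, none larger than 26 non-hydrogen atoms, the median correction is +0.1 kcal/mol, four in five from -1.6 kcal/mol to +3.1 kcal/mol; for a step whose class is not counted, that gives the rule by the count of molecules: the electronic reaction energy as it stands, margin 3.0 kcal/mol. +1.5 kcal/mol is the median correction of 192 counted steps of this one class; four in five of them lie from +0.5 kcal/mol to +2.6 kcal/mol; the step told here stands under that range. With the class known, add 1.5 kcal/mol to a further step's electronic reaction energy to get the one in free energy, with a margin of 1.1 kcal/mol (how far that range reaches from its median: at least four in five of the counted steps stay within that margin); the margins told here describe the correction's spread, not the reaction energy's accuracy; the class's margin, 1.1 kcal/mol, is more than half of its median correction's 1.5 kcal/mol: the class's rule tells the sign of the correction rather than its size. Here the rule by the count of molecules leaves -24.0 kcal/mol as it stands, and the calculation gives -23.8 kcal/mol: a gap of 0.2 kcal/mol, inside that rule's margin of 3.0 kcal/mol. By the class's rule the estimate is -24.0 kcal/mol plus 1.5 kcal/mol, or -22.5 kcal/mol: a gap of 1.3 kcal/mol to the computed -23.8 kcal/mol, outside that rule's margin of 1.1 kcal/mol; on this step the rule by the count of molecules is the closer of the two.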